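How do I read this step from its structures, and how high is its barrier?

Take the groups at the reacting atoms as drawn in `Br/[C:11]([CH:2]=[CH2:10])=[CH:4]/[CH:5]=[CH:9]\[CH3:7]>>Br[C:11](=[CH:2]/[CH3:10])/[CH:4]=[CH:5]\[CH:9]=[CH2:7]`: at one end of the chain stands a methyl group, C7, which holds H7 among its three hydrogens, and at the other end stands a methylene end, C10, with two hydrogens. The step drawn here, read from left to right, is a [1,7]-sigmatropic hydrogen shift. The reactant, `[CH2:10]=[CH:2]/[C:11](Br)=[CH:4]\[CH:5]=[CH:9]/[CH3:7]`, is an open chain of seven carbons. Three double bonds lie along it: C2-C10, C4-C11 and C5-C9. Two single bonds, C11-C2 and C5-C4, link these three, and a single bond, C7-C9, ties the methyl group to the chain. The one substituent on the chain besides hydrogen is a bromine atom on C11, the third carbon counted from C10. C11 carries no hydrogen, while C2, C4, C5 and C9 carry one each.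

Now take the bonds that change. H7-C7 breaks and H7-C10 forms, and these are the only two bonds that break or form in this step. Along the chain, every other carbon-carbon bond changes its order. C7-C9 rises to a double bond, C5-C4 rises to a double bond, and C11-C2 rises to a double bond. C9-C5 drops to a single bond, C4-C11 drops to a single bond, and C2-C10 drops to a single bond. The bond from C11 to bromine stands on both sides as drawn.

What is new in the product, `[CH2:7]=[CH:9]/[CH:5]=[CH:4]\[C:11](Br)=[CH:2]/[CH3:10]`, is a methyl group at C10, a methylene end at C7, and a double bond from the bromine-bearing C11 to C2.

In this class one molecule passes through the saddle point; level, geometries and harmonic frequencies: B3LYP-D3(BJ)/def2-SVP, gas phase; both barriers count from the reactant at its lowest located minimum. Vibrations keep half a quantum each even at absolute zero: the zero-point energy; its change on the way to the saddle point goes into the barrier. This reaction's barrier: 22.9 kcal/mol in electronic energy, 20.6 kcal/mol with zero-point energy; the correction is -2.3 kcal/mol. Four in five of 333 counted reactions of the class show a correction from -3.0 kcal/mol to -2.2 kcal/mol, median -2.6 kcal/mol. A margin of 0.4 kcal/mol around the electronic barrier less 2.6 kcal/mol took in at least four in five of these reactions: keep it for a further reaction. For this reaction the median correction gives 20.3 kcal/mol, the computed barrier 20.6 kcal/mol: a gap of 0.3 kcal/mol, inside the margin.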